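The forecaster could see the reaction as drawn, `c1ccc([N+:7](=[CH2:9])[O-:8])cc1.c1coc([C:4]#[CH:3])n1>>c1ccc([N:7]2[CH2:9][C:4](c3ncco3)=[CH:3][O:8]2)cc1`, along with the bonds that change. It could not see a single computed number: no energy, no length, no charge.

The step drawn here, read from left to right, is a 1,3-dipolar cycloaddition of a nitrone to an alkyne. Partner A is `[CH2:9]=[N+:7]([O-:8])c1ccccc1`, which bears N7, O8 and C9, and partner B is `[CH:3]#[C:4]c1ncco1`, which bears C3 and C4. Reading the drawing, the two ends of the nitrone are C9 and O8, with N7 between them and a phenyl ring on N7. The alkyne has a hydrogen on C3 and an oxazole ring on C4. C9 joins C4 and O8 joins C3, so two bonds form and a five-membered ring closes through N7. C9-N7 drops to a single bond, and C4-C3 ends as the double bond of the new ring.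

From these structures the forecaster reasoned that the straight alkyne would have to bend at both ends. It thought the phenyl ring on N7 would spread out the dipole and raise the barrier a little. The forecaster expected the oxazole ring to lower the alkyne's empty orbital and to give up some conjugation on the way to the transition state. The forecaster judged these effects together and settled on one figure for the barrier. It reasoned that C9-C4 would be the shorter forming bond because it would join the more nucleophilic nitrone end to the more electrophilic alkyne carbon, but that premise was mistaken: a nitrone's more nucleophilic end is its oxygen, and the oxazole, as an acceptor, makes the far carbon, C3, the more electrophilic one. O8-C3 was expected to be the longer of the two. It concluded that a strongly exothermic step with forming bonds still that long should have an early transition state.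

Now the calculation, beginning with the height of the climb. Unless something else is named, barriers are counted from the separated molecules and given in electronic energy, in the gas phase, at ωB97M-V/def2-TZVP//B3LYP-D3(BJ)/def2-SVP. For this step it finds a barrier of 5.2 kcal/mol in electronic energy above the separated molecules at ωB97M-V/def2-TZVP//B3LYP-D3(BJ)/def2-SVP in the gas phase. The blind forecast of 17.0 kcal/mol for the barrier in electronic energy above the separated molecules at ωB97M-V/def2-TZVP//B3LYP-D3(BJ)/def2-SVP in the gas phase was 11.8 kcal/mol too high.

The cost of reshaping the two molecules comes next. One side pays 7.8 kcal/mol of electronic energy to distort partner A into its transition-state shape at B3LYP-D3(BJ)/def2-SVP in the gas phase. The other side pays 8.4 kcal/mol of electronic energy to distort partner B into its transition-state shape at B3LYP-D3(BJ)/def2-SVP in the gas phase. Against that stands an electronic interaction energy of -15.8 kcal/mol between the two distorted partners at the transition state at B3LYP-D3(BJ)/def2-SVP in the gas phase. Once the ring has closed, the whole step comes out with a reaction energy that comes to -59.5 kcal/mol in electronic energy between the separate, relaxed molecules of the two sides at ωB97M-V/def2-TZVP//B3LYP-D3(BJ)/def2-SVP in the gas phase.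

Next comes the saddle point itself, where the two new bonds can be read as distances. The optimised structure has C9-C4 measuring 2.25 Å at the transition state. The forecast of 2.20 Å for C9-C4 was 0.05 Å too short, which counts as a hit. The oxygen end of the ring shows O8-C3 measuring 2.13 Å. The forecast of 2.35 Å for O8-C3 was 0.22 Å too long. For scale, the finished ring has C9-C4 measuring 1.51 Å at the product end of the path and O8-C3 measuring 1.34 Å.

The old bonds of each molecule are worth a look at the same point. Charges are IAO charges and bond orders are Wiberg bond orders in the IAO basis, at B3LYP-D3(BJ)/def2-SVP. On the nitrone side the structure has C9-N7 with a bond order of 1.41 at the transition state and N7-O8 with a bond order of 1.22. The alkyne side has C4-C3 with a bond order of 2.44.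

Charges tell how the electrons are shared out, and each atom needs its starting value beside it. C9 carries a charge of -0.25 e on C9 at the reactant end of the path and then a charge of -0.17 e on C9 at the transition state. O8 has a charge of -0.52 e on O8 at the reactant end of the path and then a charge of -0.43 e on O8 at the transition state. Over on the alkyne, C4 has a charge of -0.05 e on C4 at the reactant end of the path and then a charge of -0.11 e on C4 at the transition state. C3 has a charge of -0.15 e on C3 at the reactant end of the path and then a charge of -0.12 e on C3 at the transition state. Across the pair, partner A has given up 0.08 e of charge at the transition state, and partner B has taken up 0.08 e of charge at the transition state.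

The separate molecules also have orbital energies to compare. One side brings the HOMO of partner A at -6.2 eV at B3LYP-D3(BJ)/def2-SVP and the LUMO of partner A at -1.6 eV at B3LYP-D3(BJ)/def2-SVP. The other side brings the HOMO of partner B at -6.8 eV at B3LYP-D3(BJ)/def2-SVP and the LUMO of partner B at -1.3 eV at B3LYP-D3(BJ)/def2-SVP. The gap from the HOMO of partner A to the LUMO of partner B at B3LYP-D3(BJ)/def2-SVP, 4.8 eV, is smaller than the gap from the HOMO of partner B to the LUMO of partner A at B3LYP-D3(BJ)/def2-SVP, 5.2 eV.

The remaining question is how far along the path the saddle point sits. The path has a single stage. The two forming bonds stand at C9-C4 with a bond order of 0.29 at the transition state and O8-C3 with a bond order of 0.30. C9-C4 has covered 28% of the way to its product bond order, and O8-C3 has covered 27% of the way to its product bond order. At the transition state, C9-C4 and O8-C3 are about equally far along. The two forming bonds have made 28% of their change in bond order on average at the transition state. The blind forecast that the transition state would be early holds: this is an early transition state.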